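Take the structures as drawn, and you see a carbonyl carbon standing right next to a diazo carbon: `CN(C)C(=O)C[CH2:3][C:2](=O)[CH:5]=[N+:7]=[N-:8]>>CN(C)C(=O)C[CH2:3][CH:5]=[C:2]=O.[N:7]#[N:8]`. As drawn, from left to right, this step is a Wolff rearrangement.

What do you have on the left? One molecule, `CN(C)C(=O)C[CH2:3][C:2](=O)[CH:5]=[N+:7]=[N-:8]`, a chain with the dimethylamide group at one end and a diazo ketone at the other. Its carbonyl carbon is C2, bonded to the methylene carbon C3 on one side and to C5 on the other. C5 carries a single hydrogen and the diazo group, made up of N7 and N8, with a formal positive charge on N7 and a formal negative charge on N8. And on the right? Two molecules: the ketene `CN(C)C(=O)C[CH2:3][CH:5]=[C:2]=O` and dinitrogen, `[N:7]#[N:8]`. Which bond is new? C3-C5 forms, and that joins the methylene carbon to the former diazo carbon. Which bonds are gone? C3-C2 breaks, and C5-N7 breaks. C2-C5, a single bond on the left, rises to a double bond, and C2 becomes the middle carbon of the ketene. N7-N8, drawn double on the left, is the triple bond of dinitrogen. What of the formal charges on N7 and N8? Neither product carries any.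

Energies, geometries and harmonic frequencies alike come from B3LYP-D3(BJ)/def2-SVP, gas phase; a reaction energy here is the product side's energy less the reactant side's, taken between the separate, relaxed molecules of the two sides; the class is one in which one molecule becomes two; free energies are for ideal gases at 298.15 K, each species at 1 atm. A correction of -12.1 kcal/mol leads from this step's reaction energy of -20.5 kcal/mol in electronic energy to -32.6 kcal/mol in free energy. One molecule ends as two, so vibration has turned into free motion: the entropy term alone comes to -10.2 kcal/mol; the remaining -1.9 kcal/mol of the correction comes from zero-point energy and thermal enthalpy. Over all 8,144 computed steps in which one molecule becomes two, whatever their class, none larger than 24 non-hydrogen atoms, around a median of -15.1 kcal/mol, four in five of the corrections lie from -17.1 kcal/mol to -13.3 kcal/mol; without a class to go by, the estimate is the electronic reaction energy less 15.1 kcal/mol, give or take 2.0 kcal/mol. The margin is too narrow for some kinds of splitting, though, which take off about 18 kcal/mol. In this class by itself 110 steps are counted: a median correction of -12.7 kcal/mol, with four in five from -13.3 kcal/mol to -12.1 kcal/mol; this step's own correction lies at the upper end of that range. To estimate the reaction energy in free energy of a further step of this class, take 12.7 kcal/mol off its electronic reaction energy and allow 0.6 kcal/mol, as far as that range reaches from the median; such a margin covers the correction alone and says nothing of how accurate either reaction energy is. This step by the coarser rule: -35.6 kcal/mol, against -32.6 kcal/mol from the calculation, a gap of 3.0 kcal/mol, outside that rule's margin of 2.0 kcal/mol. The class's rule yields -20.5 kcal/mol less 12.7 kcal/mol, that is -33.2 kcal/mol, and leaves 0.6 kcal/mol to the computed -32.6 kcal/mol: inside the class's margin of 0.6 kcal/mol; here the class's rule comes nearer. On the same geometries the more reliable ωB97M-V/def2-TZVP gives this step an electronic reaction energy of -31.2 kcal/mol.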